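In `Brc1ccc([S@:7](=[O:3])[S:5][CH:8]2CCCC2)cc1>>Brc1ccc([S:7][OH:3])cc1.C1CC[C:8](=[S:5])C1`, the bond H8-O3 forms, the bond H8-C8 breaks and the bond S5-S7 breaks. The drawing asks for more besides: C8-S5 rises to a double bond, and S7-O3 drops to a single bond. Read atom by atom, H8 leaves C8 for O3, S7 stays on the bromophenyl ring and keeps O3, and S5 stays on C8 of the five-membered ring. S7 ends up in `OSc1ccc(Br)cc1`, and S5 ends up in `S=C1CCCC1`.

The step drawn here, read from left to right, is a syn elimination of a thiosulfinate over five centres, giving a thiocarbonyl compound and a sulfenic acid.

At the saddle point, H8, O3, S7, S5 and C8 form a ring of five atoms. I want to know three things before I trust anything about this step. How high does that saddle point stand? Where do the products lie? How far do those numbers differ from one level to another?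

The structures themselves come from one place: the saddle point and the minima on both sides were optimised at B3LYP-D3(BJ)/def2-SVP, and every other level in this account is a single point on those geometries.

The setting, unless another is named: electronic energy, B3LYP-D3(BJ)/def2-SVP, the gas phase, with a barrier measured from the reactant at its lowest located minimum.

Start, then, with the level that found the structures. There the calculation has a barrier that comes to 16.3 kcal/mol above the reactant at its lowest located minimum, in electronic energy at B3LYP-D3(BJ)/def2-SVP in the gas phase. For the products, it has a reaction energy of 9.6 kcal/mol between the separate, relaxed molecules of the two sides, in electronic energy at B3LYP-D3(BJ)/def2-SVP in the gas phase.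

What part does the dispersion term play in that barrier? At B3LYP-D3(BJ)/def2-SVP, in electronic energy, the D3(BJ) dispersion term raises the barrier, counted from the reactant at its lowest located minimum, by 1.9 kcal/mol. With that term left off, the saddle point comes out at a barrier that comes to 14.4 kcal/mol above the reactant at its lowest located minimum, in electronic energy at B3LYP/def2-SVP//B3LYP-D3(BJ)/def2-SVP in the gas phase. The products on that footing stand at a reaction energy of -0.3 kcal/mol between the separate, relaxed molecules of the two sides, in electronic energy at B3LYP/def2-SVP//B3LYP-D3(BJ)/def2-SVP in the gas phase.

What does another name on the same structures give? The next single point brings a barrier that comes to 29.3 kcal/mol above the reactant at its lowest located minimum, in electronic energy at ωB97M-V/def2-TZVP//B3LYP-D3(BJ)/def2-SVP in the gas phase. Its figure for the products is a reaction energy of 15.2 kcal/mol between the separate, relaxed molecules of the two sides, in electronic energy at ωB97M-V/def2-TZVP//B3LYP-D3(BJ)/def2-SVP in the gas phase. Set against B3LYP-D3(BJ)/def2-SVP, ωB97M-V/def2-TZVP//B3LYP-D3(BJ)/def2-SVP raises the barrier, counted from the reactant at its lowest located minimum, by 13.0 kcal/mol; both barriers are in electronic energy in the gas phase.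

One level remains to be asked. Its single point brings a barrier that comes to 29.1 kcal/mol above the reactant at its lowest located minimum, in electronic energy at ωB97X-D/def2-TZVP//B3LYP-D3(BJ)/def2-SVP in the gas phase. For the products it has a reaction energy of 15.4 kcal/mol between the separate, relaxed molecules of the two sides, in electronic energy at ωB97X-D/def2-TZVP//B3LYP-D3(BJ)/def2-SVP in the gas phase. Set against B3LYP-D3(BJ)/def2-SVP, ωB97X-D/def2-TZVP//B3LYP-D3(BJ)/def2-SVP raises the barrier, counted from the reactant at its lowest located minimum, by 12.8 kcal/mol; both barriers are in electronic energy in the gas phase.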